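`[N-:8]=[N+:6]=[O:4].CC(C)(C)O[CH:2]=[C:1](C)C>>CC(C)(C)O[C@@H:2]1[O:4][N:6]=[N:8][C:1]1(C)C`

`[N-:8]=[N+:6]=[O:4].COC(OC)[CH:2]=[C:1](C)C>>COC(OC)[C@H:2]1[O:4][N:6]=[N:8][C:1]1(C)C`

Taken from left to right as drawn, the one reaction is a 1,3-dipolar cycloaddition of nitrous oxide to an alkene and so is the other.

Both reactions have the same nitrous oxide on the left-hand side, its atoms in the chain N8, N6, O4, and beside it an alkene whose double bond joins C1 and C2, with two methyl groups on C1. On the right-hand side of each stands one molecule with a ring of five atoms: C2, O4, N6, N8 and C1. The right-hand side has two bonds that the left-hand side lacks: O4-C2 forms at one end of the nitrous oxide chain, and N8-C1 forms at the other. O4-N6 drops to a single bond, and C2-C1 drops to a single bond. The one group that differs stands on C2, an atom whose bonds change, on both sides of the arrow. In the tert-butoxy member, drawn at the top, the oxygen of that group is bonded straight to C2 and carries a carbon with three methyl groups. In the dimethoxymethyl member, drawn beneath it, a carbon is bonded to C2 and carries two methoxy groups, whose oxygens stand one carbon away from C2. On the right-hand side, C2 with this group is a ring atom between O4 and C1.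

Reaction energies are ranked with their signs, the more negative being the lower, and not ranked at 1.0 kcal/mol or less apart; structures are not part of the comparison: reactants and products are the gas-phase ones in both media; a reaction energy is, for both members, the difference between the separate, relaxed molecules of the two sides, left-hand side subtracted from right-hand side; what is compared throughout is the electronic reaction energy at B3LYP-D3(BJ)/def2-SVP.

For the reaction energy in the gas phase the calculation returns -12.8 kcal/mol for the tert-butoxy member and -10.9 kcal/mol for the dimethoxymethyl member: the tert-butoxy member is lower in reaction energy by 1.9 kcal/mol.

In a conductor-like polarizable continuum model of acetonitrile the tert-butoxy member shows a reaction energy of -14.5 kcal/mol, the dimethoxymethyl member one of -12.7 kcal/mol: a difference of 1.8 kcal/mol, and the tert-butoxy member lies lower.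

Run the dimethoxymethyl member's reaction forwards and the tert-butoxy member's backwards, on paper: the energy of that exchange is the dimethoxymethyl member's reaction energy less the tert-butoxy member's.

Putting the conductor-like model of acetonitrile in place of the gas phase shifts the tert-butoxy member's reaction energy by -1.7 kcal/mol and the dimethoxymethyl member's by -1.8 kcal/mol; that takes the difference from +1.9 kcal/mol to +1.8 kcal/mol: a change of 0.1 kcal/mol.

From 119 reactions of this class 104 pairs were formed and counted: signs aside, the median is 1.8 kcal/mol for a reaction energy's shift and 0.6 kcal/mol for a difference's change, and 1.3 kcal/mol bounds the change in eight pairs out of ten; ranking is possible in the gas phase for 76 pairs: in the conductor-like model of acetonitrile the ranking comes out the same in 65, opposite in 1, too close to call in 10; this pair was itself counted.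

Given a further pair from this class, take the difference as it stands in the gas phase and use that value in the conductor-like model of acetonitrile: eight pairs out of ten stay within 1.3 kcal/mol; of the 76 ranked pairs the ranking survives in 65; one reaction energy alone shifts by 1.8 kcal/mol in the median, at least double the 0.6 kcal/mol of a difference; what is measured is the change of medium, not the error of the continuum model.

Carried over unchanged, this pair's difference would be off by 0.1 kcal/mol, within the 1.3 kcal/mol allowed; and the tert-butoxy member keeps the lower reaction energy from the gas phase to the conductor-like model of acetonitrile.

How often such an estimate holds was counted on some computed cases of the class; for further cases it may hold less often.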